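The forecaster pictured a small and reactive linear dipole meeting an alkene. The reaction as drawn is `c1ccc([N-:2][N+:8]#[CH:3])cc1.CO[C:1](C)=[CH2:6]>>CO[C@@:1]1(C)[CH:3]=[N:8][N:2](c2ccccc2)[CH2:6]1`. The step drawn here, read from left to right, is a 1,3-dipolar cycloaddition of a nitrile imine to an alkene. Partner A is `[CH:3]#[N+:8][N-:2]c1ccccc1`, which bears N2, C3 and N8, and partner B is `[CH2:6]=[C:1](C)OC`, which bears C1 and C6. In partner A the chain runs from N2 through N8 to C3, with a phenyl group on N2 and one hydrogen on C3. In partner B the double bond joins C1, which carries a methoxy group and a methyl group, to C6, a methylene end. The drawing pairs C3 with C1 and N2 with C6. Two bonds form, C3-C1 and N2-C6, while the C1-C6 double bond becomes single, and the product holds a five-membered ring with C3 and N8 joined by a double bond.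

The forecaster reasoned that the hydrogen on C3 and the phenyl group on N2 left the dipole small and quite reactive. It reasoned that the phenyl group would temper the nucleophilicity of the nitrogen end slightly. The forecaster argued that the methoxy group would make the alkene electron rich, with C6 as its nucleophilic carbon. For that reason the barrier was expected to lie somewhat above that of an electron-poor alkene. The forecaster judged that orbital polarization alone would point somewhat against the drawn pairing. Neither new bond should therefore lead strongly at the transition state. C3-C1 should be a little longer, because it would form at a carbon carrying the methoxy and methyl groups. N2-C6 should be a little shorter, because it would form at the methylene end. Both forming bonds should still be long, and the ring atoms should be only partly pyramidalized. The forecaster concluded that the transition state would lie early on the path to the product.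

Energies come next. Energies are given in electronic energy at ωB97M-V/def2-TZVP//B3LYP-D3(BJ)/def2-SVP in the gas phase and a barrier is counted from the separated molecules, unless something else is named. For the transition state split into its two distorted partners, the 15.3 kcal/mol of electronic energy to distort partner A, the 6.8 kcal/mol of electronic energy to distort partner B and the electronic interaction energy of -12.7 kcal/mol between them add up to the barrier of 9.4 kcal/mol in electronic energy above the separated molecules at B3LYP-D3(BJ)/def2-SVP in the gas phase. The final figure for the climb is a 13.5 kcal/mol barrier at ωB97M-V/def2-TZVP//B3LYP-D3(BJ)/def2-SVP in the gas phase, in electronic energy, above the separated molecules. The blind forecast of 12.0 kcal/mol for the barrier in electronic energy above the separated molecules at ωB97M-V/def2-TZVP//B3LYP-D3(BJ)/def2-SVP in the gas phase turned out 1.5 kcal/mol too low, which counts as a hit. Next comes a reaction energy of -62.7 kcal/mol at ωB97M-V/def2-TZVP//B3LYP-D3(BJ)/def2-SVP in the gas phase, in electronic energy, between the separate, relaxed molecules of the two sides.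

The geometry of the saddle point is the next question. The optimised transition state has a C3-C1 distance of 2.21 Å at the transition state. The forecast of 2.32 Å for C3-C1 turned out 0.11 Å too long, which counts as a hit. On the methylene side stands an N2-C6 distance of 2.42 Å. The forecast of 2.22 Å for N2-C6 turned out 0.20 Å too short. The guess that C3-C1 would be the longer of the two forming bonds did not hold. For scale, the calculation gives a C3-C1 distance of 1.52 Å at the product end of the path and an N2-C6 distance of 1.46 Å.

By bond order is meant the Wiberg bond order in the IAO basis, by charge the IAO charge, at B3LYP-D3(BJ)/def2-SVP. How far have the bonds come? The saddle point has C3-C1 with a bond order of 0.29 at the transition state and N2-C6 with a bond order of 0.23. The old framework appears as C3-N8 with a bond order of 2.09, C1-C6 with a bond order of 1.54 and N8-N2 with a bond order of 1.38. C3-C1 has made 30% of its change in bond order, and N2-C6 has made 23% of its change in bond order. The two forming bonds have made 27% of their change in bond order on average. The blind forecast that the transition state would be early holds: this is an early transition state.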